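In `C/[CH:3]=[CH:6]/[CH-:2][N+:1]#[C:8]c1cccc(C#N)c1>>C[C@@H:3]1[CH:6]=[CH:2][N:1]=[C:8]1c1cccc(C#N)c1`, the one bond that has to be made is C8-C3, and no bond has to break. Its progress is followed here through length and bond order; by bond order is meant the Wiberg bond order in the IAO basis, by charge the IAO charge. The chain of the reactant runs from the methyl group on C3 through the double bond to C6, on to C2, which bears the formal negative charge, then to N1, which bears the formal positive charge, and across a triple bond to C8, which carries the cyanophenyl ring. C3 and C8 are the two ends of this open chain of five atoms. The methyl group stays on C3 and the cyanophenyl ring stays on C8. In the drawn product both formal charges are gone, and a five-membered ring with one nitrogen atom stands in place of the chain. C3 is drawn there as a stereocentre. The cyano group on the benzene ring is drawn alike on both sides. As drawn, C6-C3 drops to a single bond and C2-C6 rises to a double bond. N1 and C8 stay joined, by a double bond in the drawn product.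

As drawn, from left to right, this step is a 1,5-electrocyclisation of a C-vinyl nitrile ylide.

For the energies along the path, unless something else is named, barriers are counted from the minimum at the reactant end of the path and given in electronic energy, in the gas phase, at B3LYP-D3(BJ)/def2-SVP. The path runs in one stage. The atoms to look at are C8 and C3, the two ends of the bond in the making. At 26% of the stretch of the path in which the bonds change, the electronic energy at B3LYP-D3(BJ)/def2-SVP in the gas phase is 11.0 kcal/mol above the minimum at the reactant end of the path, with C8-C3 at 2.53 Å (bond order 0.25). Where does the transition state lie? The transition state comes at 33% of the stretch of the path in which the bonds change. How high does the path go at that point? The ylide faces a barrier of 11.2 kcal/mol above the minimum at the reactant end of the path, in electronic energy at B3LYP-D3(BJ)/def2-SVP in the gas phase. The same structure carries a barrier of 8.9 kcal/mol above the minimum at the reactant end of the path, in electronic energy at ωB97M-V/def2-TZVP//B3LYP-D3(BJ)/def2-SVP in the gas phase. How far has the forming bond come at the transition state? Early or late is judged here by the bond order: the forming bond has come 25% of its way at the transition state (early under 40%, late over 60%), which makes it early; the place on the way, in per cent of the stretch, is a second measure. Where on the stretch is C8-C3 at the midpoint of its change? C8-C3 has made half of its change by 51% of the stretch of the path in which the bonds change. The bond to look at here is C8-C3. At 99% of the stretch of the path in which the bonds change, the electronic energy at B3LYP-D3(BJ)/def2-SVP in the gas phase is 18.1 kcal/mol below the minimum at the reactant end of the path, with C8-C3 at 1.66 Å (bond order 0.94). At 99% of that stretch the path is not yet at its end: the energy there lies 22.7 kcal/mol above the minimum at the product end of the path. The step has a reaction energy that comes to -40.8 kcal/mol between the minima at the two ends of the path, in electronic energy at B3LYP-D3(BJ)/def2-SVP in the gas phase. This step's reaction energy is better taken from ωB97M-V/def2-TZVP, which on the same geometries gives -49.4 kcal/mol.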